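How high is the barrier of the step drawn below, and how does the number depend on the way it is counted? The step as drawn is `Fc1ccc([N:2]=[N+:8]=[N-:9])cc1.C/[CH:4]=[CH:5]/OC(F)(F)F>>C[C@H:4]1[N:9]=[N:8][N:2](c2ccc(F)cc2)[C@@H:5]1OC(F)(F)F`. N2 of the azide carries the para-fluorophenyl ring, N8 is the central nitrogen and N9 is the unsubstituted end. On the alkene, C5 carries the oxygen of the trifluoromethyl ether and C4 carries the methyl group. As drawn, from left to right, this step is a 1,3-dipolar cycloaddition of an azide to an alkene. N2-C5 and N9-C4 are the new bonds, which close a five-membered ring of C4, C5, N2, N8 and N9. C5-C4 drops to a single bond, and N2-N8 drops to a single bond as well.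

The forecaster reasoned that the oxygen on C5 would push electron density onto C4 and leave the alkene electron-rich. It reasoned that the electrophilic azide end N9 should pair with C4 and that N2 should pair with C5. The forecaster argued that the trifluoromethyl group would weaken this donation and that the para fluorine would help a little. A barrier typical of aryl azides meeting a moderately activated alkene would follow. The forecaster judged that turning the alkene pi bond and the azide cumulene into two ring sigma bonds should be clearly downhill.

The first number needed is the barrier itself. Unless something else is named, barriers are counted from the separated molecules and given in electronic energy, in the gas phase, at ωB97M-V/def2-TZVP//B3LYP-D3(BJ)/def2-SVP. The calculation gives a barrier of 22.1 kcal/mol at ωB97M-V/def2-TZVP//B3LYP-D3(BJ)/def2-SVP in the gas phase, in electronic energy, above the separated molecules. The blind forecast of 21.0 kcal/mol for the barrier in electronic energy above the separated molecules at ωB97M-V/def2-TZVP//B3LYP-D3(BJ)/def2-SVP in the gas phase proved 1.1 kcal/mol too low, which counts as a hit.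

The second starting point is the complex that the two molecules form. The climb to the same saddle point comes out as a barrier of 26.4 kcal/mol at ωB97M-V/def2-TZVP//B3LYP-D3(BJ)/def2-SVP in the gas phase, in electronic energy, above the complex of the two partners. Counted from the complex of the two partners the barrier in electronic energy at B3LYP-D3(BJ)/def2-SVP in the gas phase is 6.0 kcal/mol higher than counted from the separated molecules. One caution: in a basis of this size each partner borrows the other's basis functions once the two are close, which lowers the complex and the transition state by a few kcal/mol against the separated molecules (basis-set superposition).

The next question is the method, with the geometries kept as they are. One set of structures, the saddle point and the minima on both sides as optimised at B3LYP-D3(BJ)/def2-SVP, gives a barrier in electronic energy above the separated molecules in the gas phase of 15.2 kcal/mol at B3LYP-D3(BJ)/def2-SVP, 21.7 kcal/mol at B3LYP/6-31G(d), 13.5 kcal/mol at B3LYP-D3(BJ)/6-31G(d), 15.3 kcal/mol at PBE0-D3(BJ)/def2-SVP and 22.1 kcal/mol at ωB97M-V/def2-TZVP. Set against the level of the geometries, in electronic energy in the gas phase, the change from B3LYP-D3(BJ)/def2-SVP to B3LYP/6-31G(d)//B3LYP-D3(BJ)/def2-SVP raises the barrier, counted from the separated molecules, by 6.5 kcal/mol. In the same comparison, in electronic energy in the gas phase, the change from B3LYP-D3(BJ)/def2-SVP to B3LYP-D3(BJ)/6-31G(d)//B3LYP-D3(BJ)/def2-SVP lowers the barrier, counted from the separated molecules, by 1.7 kcal/mol. Last in this comparison, in electronic energy in the gas phase, the change from B3LYP-D3(BJ)/def2-SVP to PBE0-D3(BJ)/def2-SVP//B3LYP-D3(BJ)/def2-SVP moves the barrier, counted from the separated molecules, by 0.1 kcal/mol: the two values count as about the same.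

The continuum solvents come after the methods. For the first of them, the barrier, counted from the separated molecules, rises by 1.2 kcal/mol on the way from the gas phase into a conductor-like polarizable continuum model of acetonitrile, at B3LYP-D3(BJ)/def2-SVP, in electronic energy. The barrier, counted from the separated molecules, moves by 0.4 kcal/mol on the way from the gas phase into the SMD (solvation model based on density) continuum model of acetonitrile, at B3LYP-D3(BJ)/def2-SVP, in electronic energy: the two values count as about the same. For the other solvent, the barrier, counted from the separated molecules, moves by 0.7 kcal/mol on the way from the gas phase into a conductor-like polarizable continuum model of toluene, at B3LYP-D3(BJ)/def2-SVP, in electronic energy: the two values count as about the same. The barrier, counted from the separated molecules, moves by 0.8 kcal/mol on the way from the gas phase into the SMD (solvation model based on density) continuum model of toluene, at B3LYP-D3(BJ)/def2-SVP, in electronic energy: the two values count as about the same.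

What remains is where the step leads. The step has a -28.0 kcal/mol reaction energy at ωB97M-V/def2-TZVP//B3LYP-D3(BJ)/def2-SVP in the gas phase, in electronic energy, between the minima at the two ends of the path. The same minima show a -23.3 kcal/mol reaction energy at B3LYP-D3(BJ)/def2-SVP in the gas phase, in electronic energy, between the minima at the two ends of the path. The two sides show a -34.9 kcal/mol reaction energy at ωB97M-V/def2-TZVP//B3LYP-D3(BJ)/def2-SVP in the gas phase, in electronic energy, between the separate, relaxed molecules of the two sides. The blind forecast of -29.0 kcal/mol for the reaction energy in electronic energy between the separate, relaxed molecules of the two sides at ωB97M-V/def2-TZVP//B3LYP-D3(BJ)/def2-SVP in the gas phase proved 5.9 kcal/mol too high.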